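`O=[S@@:5]1[CH2:7][CH:1]=[CH:3][CH2:2][O:9]1`

Student: When this ring falls apart, where along the way do C7-S5 and C2-O9 let go, and how high is the climb?

Let us begin at the reactant end, with every bond still as drawn. The starting molecule is `O=[S@@:5]1[CH2:7][CH:1]=[CH:3][CH2:2][O:9]1`, a ring of six atoms. Go round it: S5 is joined to C7, C7 to C1, C1 to C3 by a double bond, C3 to C2, C2 to O9, and O9 closes the ring back to S5. S5 also carries one oxygen outside the ring. The products are `O=[S:5]=[O:9]` and `[CH2:7]=[CH:1][CH:3]=[CH2:2]`.

Now compare the two sides. C7-S5 breaks. C2-O9 breaks. C7-C1 rises to a double bond, and C3-C2 rises to a double bond. C1-C3 drops to a single bond. O9-S5 rises to a double bond. All six ring bonds take part, and the reacting atoms form a ring of six atoms at the transition state, whose shape is exo.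

That leaves several things open. How long are the two breaking bonds at the start of the change? Where on the path does the transition state lie? Do the bonds change in one go or in separate phases? How high is the barrier? And what is left of the two bonds at the product end?

Two conventions are needed for the answers. On energies, barriers are counted from the minimum at the reactant end of the path; unless something else is named they are given in electronic energy, in the gas phase, at B3LYP-D3(BJ)/def2-SVP. On bonding, bond orders are Wiberg bond orders in the IAO basis and charges are IAO charges.

Look at the two bonds that tie the sulfur and oxygen ends to the carbon chain, right where the stretch opens: 1% into the stretch of the path in which the bonds change, the electronic energy at B3LYP-D3(BJ)/def2-SVP in the gas phase stands at 3.3 kcal/mol above the minimum at the reactant end of the path; C7-S5 is 1.93 Å long (bond order 0.79), C2-O9 is 1.45 Å long (0.92).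

Next, watch for the top of the profile. In the calculation, the transition state lies at 48% of the stretch of the path in which the bonds change. At that place in the molecule, 48% into the stretch of the path in which the bonds change, the electronic energy at B3LYP-D3(BJ)/def2-SVP in the gas phase stands at 21.2 kcal/mol above the minimum at the reactant end of the path; C7-S5 is 2.35 Å long (bond order 0.39), C2-O9 is 1.95 Å long (0.41). How do the two breaking bonds stand relative to each other there? The computed bond orders say that C2-O9 and C7-S5 are about equally far along at the transition state. The midpoints of the two bonds can be named as well: C7-S5 reaches half of its change at 43% of the stretch of the path in which the bonds change, and C2-O9 reaches half of its change at 44% of that stretch. Is the saddle point closer to one end in character? Judged by how far the bond changes have come, the transition state is central. As for phases, along the path the bonds change in one stage.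

Now the height. The path itself has a barrier in electronic energy above the minimum at the reactant end of the path at B3LYP-D3(BJ)/def2-SVP in the gas phase that comes to 21.2 kcal/mol. A second energy evaluation on the same geometries yields a barrier in electronic energy above the minimum at the reactant end of the path at ωB97M-V/def2-TZVP//B3LYP-D3(BJ)/def2-SVP in the gas phase that comes to 27.0 kcal/mol.

Finally, follow the path to its product end and look once again at the same two contacts between the fragments: 97% into the stretch of the path in which the bonds change, the electronic energy at B3LYP-D3(BJ)/def2-SVP in the gas phase stands at 12.0 kcal/mol above the minimum at the reactant end of the path; C7-S5 is 2.74 Å long (bond order 0.10), C2-O9 is 2.61 Å long (0.05).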